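A: In `C[Si](C)(C)[C:4]1=[CH:7][CH2:1][C:6](=O)[O:9][CH2:3]1` the trimethylsilyl group sits on C4, a ring carbon doubly bonded to C7. The carbonyl group sits on C6, next to the ring oxygen O9. C1 is a methylene linking C6 to C7, and C3 is a methylene linking O9 to C4. The ring has six members.

B: Which bonds must change?

A: C1-C6 breaks and C3-O9 breaks. C1-C7 rises to a double bond, C4-C3 rises to a double bond and O9-C6 rises to a double bond, while C7-C4 drops to a single bond. The products are the diene `C=CC(=C)[Si](C)(C)C` and `O=C=O`.

B: What would one have expected from the structures alone?

A: The forecaster expected the barrier to depend on how far the emerging diene conjugation and the strong carbonyl bonds of the departing carbon dioxide would repay the bond breaking. The forecaster expected the silyl group on C4 to lower the barrier only slightly. The forecaster reasoned that two bonds would be lost against a new conjugated diene and carbon dioxide; it expected a slightly uphill electronic balance.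

B: How high is the barrier, then?

A: For all that comes, the level is ωB97M-V/def2-TZVP//B3LYP-D3(BJ)/def2-SVP in the gas phase and the energies are given in electronic energy, unless something else is named; a barrier is counted from the reactant at its lowest located minimum. The calculation gives a barrier of 45.8 kcal/mol in electronic energy above the reactant at its lowest located minimum at ωB97M-V/def2-TZVP//B3LYP-D3(BJ)/def2-SVP in the gas phase. The blind forecast of 37.0 kcal/mol for the barrier in electronic energy above the reactant at its lowest located minimum at ωB97M-V/def2-TZVP//B3LYP-D3(BJ)/def2-SVP in the gas phase came out 8.8 kcal/mol too low.

B: And the overall balance?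

A: The fragmentation has a reaction energy in electronic energy between the separate, relaxed molecules of the two sides at ωB97M-V/def2-TZVP//B3LYP-D3(BJ)/def2-SVP in the gas phase that comes to 4.1 kcal/mol. The blind forecast of 3.0 kcal/mol for the reaction energy in electronic energy between the separate, relaxed molecules of the two sides at ωB97M-V/def2-TZVP//B3LYP-D3(BJ)/def2-SVP in the gas phase came out 1.1 kcal/mol too low, which counts as a hit.

B: Back to the barrier. What does zero-point energy do to it?

A: Going from electronic energy to electronic energy with zero-point energy at B3LYP-D3(BJ)/def2-SVP in the gas phase lowers the barrier, counted from the reactant at its lowest located minimum, by 2.6 kcal/mol. That correction gives a barrier of 43.2 kcal/mol in electronic energy with zero-point energy above the reactant at its lowest located minimum at ωB97M-V/def2-TZVP//B3LYP-D3(BJ)/def2-SVP in the gas phase.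

B: Enthalpy and free energy?

A: For enthalpy the saddle point stands at a barrier of 43.4 kcal/mol in enthalpy above the reactant at its lowest located minimum at ωB97M-V/def2-TZVP//B3LYP-D3(BJ)/def2-SVP in the gas phase. Free energy comes next, with a barrier of 42.9 kcal/mol in free energy (harmonic, 1 atm) above the reactant at its lowest located minimum at ωB97M-V/def2-TZVP//B3LYP-D3(BJ)/def2-SVP in the gas phase.

B: What is the treatment of low modes after Grimme?

A: It gives each vibration an entropy between that of a harmonic oscillator and that of a free rotor, closer to the rotor the softer the vibration, while zero-point energy and enthalpy stay harmonic. With it the calculation has a barrier of 43.0 kcal/mol in free energy (low modes after Grimme, 1 atm) above the reactant at its lowest located minimum at ωB97M-V/def2-TZVP//B3LYP-D3(BJ)/def2-SVP in the gas phase.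

B: And the other standard state?

A: There the harmonic treatment has a barrier of 42.9 kcal/mol in free energy (harmonic, 1 M) above the reactant at its lowest located minimum at ωB97M-V/def2-TZVP//B3LYP-D3(BJ)/def2-SVP in the gas phase. The treatment after Grimme has a barrier of 43.0 kcal/mol in free energy (low modes after Grimme, 1 M) above the reactant at its lowest located minimum at ωB97M-V/def2-TZVP//B3LYP-D3(BJ)/def2-SVP in the gas phase.

B: From which point has all this been counted?

A: So far from the reactant at its lowest located minimum. The minimum at the reactant end of the path is a starting point of its own, and from it the count comes to a barrier of 45.8 kcal/mol in electronic energy above the minimum at the reactant end of the path at ωB97M-V/def2-TZVP//B3LYP-D3(BJ)/def2-SVP in the gas phase.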